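`C[C:6]#[N+:5][O-:4].C[CH:3]=[S:9]>>C[C:6]1=[N:5][O:4][C@@H:3](C)[S:9]1`

`[CH:6]#[N+:5][O-:4].C[CH:3]=[S:9]>>C[C@@H:3]1[O:4][N:5]=[CH:6][S:9]1`

As drawn, from left to right, either reaction is a 1,3-dipolar cycloaddition of a nitrile oxide to a thiocarbonyl group.

The single change between the two structures lies on C6, the nitrile oxide carbon: the methyl member carries a methyl group there, the hydrogen member a hydrogen atom. C6 is a reacting atom and gains a bond, so the varied group sits directly on a reacting atom. In each member the nitrile oxide is the chain C6, N5, O4, drawn with a triple bond C6-N5, a positive charge on N5 and a negative charge on O4. The partner is the same thiocarbonyl compound in both, with a double bond S9-C3 and a methyl group and a hydrogen atom on C3. Two bonds form, C6-S9 and O4-C3, and none breaks. S9-C3 drops to a single bond, and C6-N5 becomes a double bond. Each product is a neutral five-membered ring running C6, N5, O4, C3, S9, with the varied group still on C6 and C3 drawn as a stereocentre.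

Which barrier is the lower is said only for gaps over 1.0 kcal/mol; no structure is optimised anew for either level: the geometries are those of B3LYP-D3(BJ)/def2-SVP; the kind of energy and the medium stay the same throughout: electronic energy, in the gas phase; a barrier means, for both members, the height above the separated molecules.

The methyl member comes to a barrier of 4.8 kcal/mol at M06-2X/def2-TZVP, the hydrogen member to one of 6.7 kcal/mol, a gap of 1.9 kcal/mol with the methyl member as the lower.

At ωB97M-V/def2-TZVP, the methyl member has a barrier of 2.6 kcal/mol and the hydrogen member one of 5.0 kcal/mol: the methyl member has the lower one, by 2.4 kcal/mol.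

The methyl member's barrier moves by -2.2 kcal/mol from M06-2X/def2-TZVP to ωB97M-V/def2-TZVP, the hydrogen member's by -1.7 kcal/mol; the hydrogen member's barrier less the methyl member's makes a gap of +1.9 kcal/mol before the change and of +2.4 kcal/mol after, a move of 0.5 kcal/mol.

For the 50 pairs counted in this class, which 46 reactions make up, the same change of level moves a barrier by 2.2 kcal/mol in the median and a pair's gap by 0.3 kcal/mol, sizes without sign; eight of ten gaps move by 0.7 kcal/mol or less; among the 31 pairs with a called gap at M06-2X/def2-TZVP the order is the same at ωB97M-V/def2-TZVP for 31, the other way round for none and too close to call for none; this pair is one of those counted.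

As for a further pair of this class, the estimate of the gap at ωB97M-V/def2-TZVP is the gap at M06-2X/def2-TZVP, to within 0.7 kcal/mol in eight cases of ten; the barriers themselves move at least twice as far: 2.2 kcal/mol in the median against 0.3 kcal/mol; how true either level is lies outside these numbers.

This pair's own move of the gap, 0.5 kcal/mol, lies within the 0.7 kcal/mol of eight in ten; the methyl member has the lower barrier at M06-2X/def2-TZVP and at ωB97M-V/def2-TZVP alike: the order holds.

How often such an estimate holds was counted on some computed cases of the class; for further cases it may hold less often.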